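How high is the barrier when an aromatic ring has to swing past its neighbour through the plane of the pair, with groups standing on both flanks of the joining bond? A neural network potential named OrbMol v2 yielded both geometries and energies. Two cases serve for this discussion, and the drawings come first. Compound P, `[NH2:8][c:1]1c(c[n:2][n:5]1-[c:9]1[cH:3]cc(C)c[c:4]1[CH3:7])C(=O)c1cc(c(c(OC)c1)OC)OC`, is built on a pyrazole ring whose nitrogen N5 carries a benzene ring through C9. That benzene ring has a further methyl group opposite C9, and the pyrazole carbon next to C1 holds a ketone leading out to a trimethoxyphenyl ring, well away from the moving part. Compound Q, `[cH:10]1c2c(cc(N(C)C)cc2)n[c:14]([NH2:18])[c:13]1-[c:16]1[n:12]([CH3:19])cc[n:15]1`, is a quinoline with a dimethylamino group on its benzo ring; at C13 of the pyridine ring it carries an imidazole ring, attached through C16, the carbon between N12 and N15. Each shows a rotation around the bond between two aromatic rings, through the flat form.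

At the moving part the two drawings share a plan: an azole ring on one side of the axis and a ring of benzene type on the other. They part in the atom the azole offers, N5 in compound P and the carbon C16 in compound Q. Next to the axis of compound P, C1 bears an amino group, N2 is bare, C4 bears a methyl group and C3 bears a hydrogen. Around C16-C13 of compound Q, N15 is bare, N12 bears a methyl group, C10 bears a hydrogen and C14 bears an amino group. The same four kinds of neighbour appear in both, yet they are dealt out differently: in compound P the amino group and the bare nitrogen share the azole ring, whereas in compound Q they sit on opposite sides of the axis, and the methyl group belongs to the benzene ring in the one and to the azole in the other.

Take compound P first. Going through the plane brings C1 of compound P past C3 and N2 past C4. That pairing sets the amino group against a ring hydrogen and leaves the bare nitrogen to meet the methyl group. Where C1 of compound P passes C3, the nearest approach is H8···H3 at 1.75 Å; on the edge where N2 of compound P faces C4, the closest contact at the saddle point is N2···H7 at 2.48 Å. The frame answers at the joint itself. The angle C1-N5-C9 of compound P reads 131° at the transition state, against 127° in the form it leaves and 126° in the form it reaches, and at the transition state N5-C9 of compound P comes to 1.43 Å; it is 1.42 Å in the form it leaves and 1.42 Å in the form it reaches. At the transition state the angle between the two ring planes of compound P comes to 10°; it is about 60° in the form it leaves and about 75° in the form it reaches. The dihedral angle C1-N5-C9-C4 of compound P measures 169° at the saddle point. With the geometry in hand, the energy follows. Barriers count from the starting form, as gas-phase electronic energy. The passage costs a climb of 11.0 kcal/mol to the saddle point for compound P. A single starting conformer stands behind each barrier. End minus start of compound P comes to 0.2 kcal/mol, and the two count as level. The potential was trained to match ωB97M-V with def2-TZVPD.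

Compound Q presents a different pair of meetings. At the saddle point N12 of compound Q faces C10 and N15 faces C14. Here the methyl group on N12 meets a ring hydrogen, while the bare nitrogen N15 meets the amino group. At the saddle point, where N12 of compound Q meets C10, H19···H10 is down to 2.08 Å. Where N15 of compound Q passes C14, N15···H18 closes to 1.90 Å at the saddle point. H18 sits on N18, the amino nitrogen on C14. The group joined through C14-N18 of compound Q turns as well. The angle N15-C16-C13 of compound Q reads 124° in the transition structure, against 125° in the form it leaves and 125° in the form it reaches, and at the transition state C16-C13 of compound Q comes to 1.48 Å; it is 1.47 Å in the form it leaves and 1.47 Å in the form it reaches. At the transition state the twist about C16-C13 of compound Q comes to 0°; it is about 40° in the form it leaves and about 40° in the form it reaches. The dihedral angle N12-C16-C13-C14 of compound Q is 180° at the saddle point. The passage here requires a barrier of 3.1 kcal/mol for compound Q. The end of compound Q lies at 0.1 kcal/mol against the start, which counts as level.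

Compound Q passes over a barrier 7.9 kcal/mol lower than that of compound P. The two figures belong to two different frameworks, and the comparison carries that limit. The molecules differ in more than the groups next to the axis. The ketone arm in the one and the dimethylamino group in the other lie outside the four flanking positions. Each molecule has a single computed transition state here, and others may exist.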